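`C[CH:4](O)O.N[CH:1]=[O:6]`

What has to be made and broken at C4-C1, H4-O6, C4-H4 and C1-O6 in `C[CH:4](O)O.N[CH:1]=[O:6]>>C[C:4](O)(O)[C@@H:1](N)[OH:6]`, and what barrier does that cost?

In this step, as in every member of its class, a carbon-carbon bond forms, a hydrogen-oxygen bond forms, a carbon-hydrogen bond breaks and a carbon-oxygen double bond becomes a single bond; the members are steps that start from two molecules, all from a public data set and recomputed here. Of a structure only the changing bonds, and which of them have an atom in common, decide on membership; 10 non-hydrogen atoms is the largest member's size.

Let us take the two molecules in turn. The molecule on the left, `C[CH:4](O)O`, is a two-carbon diol: C4 carries a methyl group, two hydroxyl groups and the hydrogen H4, which gives it four single bonds. The molecule on the right, `N[CH:1]=[O:6]`, is formamide: C1 carries an amino group and a hydrogen, and it is joined to O6 by a double bond, which gives it three neighbours. No atom in either molecule carries a formal charge.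

Now the changes, one atom pair at a time. C4-H4 breaks and H4-O6 forms, and H4 is now bonded to the oxygen of the other molecule. In the same step C4-C1 forms, joining the two carbons, and C1-O6 drops to a single bond. At the saddle point the reacting atoms C4, H4, O6 and C1 form a ring of four atoms.

In the product, `C[C:4](O)(O)[C@@H:1](N)[OH:6]`, the new bonds are C4-C1 and H4-O6. C4 still has four single bonds, with C1 where H4 was, and C1 now has four neighbours, among them a new hydroxyl group made of O6 and the former H4.

In this class two molecules meet at the saddle point; its barriers here are measured from the separated molecules, at B3LYP-D3(BJ)/def2-SVP, on that level's own geometries and harmonic frequencies, each gas ideal at 1 atm, 298.15 K. From electronic to Gibbs free energy a barrier adds three changes: zero-point energy, thermal enthalpy, and entropy times minus the temperature. This step's barrier goes from 75.3 kcal/mol in electronic energy to 84.2 kcal/mol in free energy: by +8.9 kcal/mol. Taken alone the entropy term amounts to +11.9 kcal/mol; joining two freely moving molecules into one unit at the saddle point trades translation and rotation for vibration. In the 86 steps counted for this class the median correction is +9.3 kcal/mol, four in five from +7.4 kcal/mol to +10.7 kcal/mol; this step's correction lies inside that range. The rule to carry over: electronic barrier plus 9.3 kcal/mol gives the barrier in free energy, within 1.9 kcal/mol for at least four in five counted steps. The rule's answer for this step is 84.6 kcal/mol, the calculated barrier 84.2 kcal/mol; they part by 0.4 kcal/mol: inside the margin.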